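`O=C[NH:8][CH2:9][CH3:3]`

A: Start with the bonds. C9-H9 breaks, C3-C9 breaks, and C3-H9 forms. The reactant is `O=C[NH:8][CH2:9][CH3:3]`, and the whole change reads `O=C[NH:8][CH2:9][CH3:3]>>O=C[NH+:8]=[CH-:9].[CH4:3]`.

B: So H9 and the methyl carbon C3 both sit on C9 at the start, and they end up bonded to each other.

A: Yes. Methane `C` leaves, and what remains is `[CH-:9]=[NH+:8]C=O`, drawn with a positive formal charge on N8 and a negative one on C9. C9-N8, single in the reactant, rises to a double bond in that drawing.

B: Which atoms make up the ring at the saddle point?

A: C9, H9 and C3, a ring of three atoms. N8 is the labelled atom outside it, and C9-N8 is the changing bond that lies outside the ring.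

B: The formyl group on N8 keeps its bonds as drawn. Now the energies. Where were the structures found, and what convention do we use?

A: The convention is this: unless something else is named, an energy here is an electronic energy at B3LYP-D3(BJ)/def2-SVP in the gas phase, and a barrier is counted from the minimum at the reactant end of the path. The saddle point and both minima were optimised there, and the other levels are single points on those structures.

B: How high is the barrier at the geometry's own level?

A: The calculation finds a barrier of 87.3 kcal/mol in electronic energy above the minimum at the reactant end of the path at B3LYP-D3(BJ)/def2-SVP in the gas phase.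

B: And how far apart in energy are the two ends of the path?

A: For that the same level has a reaction energy in electronic energy between the minima at the two ends of the path at B3LYP-D3(BJ)/def2-SVP in the gas phase that comes to 73.9 kcal/mol.

B: Which level comes next by name, and what does it give for the barrier?

A: Then we get a barrier of 87.2 kcal/mol in electronic energy above the minimum at the reactant end of the path at B3LYP/def2-SVP//B3LYP-D3(BJ)/def2-SVP in the gas phase. Between these two levels, at B3LYP-D3(BJ)/def2-SVP, in electronic energy, the D3(BJ) dispersion term moves the barrier, counted from the minimum at the reactant end of the path, by 0.2 kcal/mol, which counts as about the same.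

B: And the reaction energy in that variant?

A: It shows a reaction energy in electronic energy between the minima at the two ends of the path at B3LYP/def2-SVP//B3LYP-D3(BJ)/def2-SVP in the gas phase that comes to 72.4 kcal/mol.

B: Next level by name, then. What does it return for the same saddle point?

A: The single points yield a barrier of 91.8 kcal/mol in electronic energy above the minimum at the reactant end of the path at M06-2X/def2-TZVP//B3LYP-D3(BJ)/def2-SVP in the gas phase. Against the starting level, going from B3LYP-D3(BJ)/def2-SVP to M06-2X/def2-TZVP//B3LYP-D3(BJ)/def2-SVP, in electronic energy in the gas phase, raises the barrier, counted from the minimum at the reactant end of the path, by 4.5 kcal/mol.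

B: Its reaction energy?

A: There we have a reaction energy in electronic energy between the minima at the two ends of the path at M06-2X/def2-TZVP//B3LYP-D3(BJ)/def2-SVP in the gas phase that comes to 73.6 kcal/mol.

B: One level remains. Reaction energy, then barrier, then shift?

A: Computed for the two ends is a reaction energy in electronic energy between the minima at the two ends of the path at ωB97M-V/def2-TZVP//B3LYP-D3(BJ)/def2-SVP in the gas phase that comes to 71.5 kcal/mol. For the climb to the saddle point the result is a barrier of 90.9 kcal/mol in electronic energy above the minimum at the reactant end of the path at ωB97M-V/def2-TZVP//B3LYP-D3(BJ)/def2-SVP in the gas phase. On the shift, going from B3LYP-D3(BJ)/def2-SVP to ωB97M-V/def2-TZVP//B3LYP-D3(BJ)/def2-SVP, in electronic energy in the gas phase, raises the barrier, counted from the minimum at the reactant end of the path, by 3.6 kcal/mol.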